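Good morning, everyone. Let us begin at the reactant end of the path, with every bond of the ring in place. Here is the step as drawn: `COC(=O)c1ccc([C:7]2=[C:3](F)[C:5](=[O:1])[C:6](=[O:4])[O:2]2)cc1>>COC(=O)c1ccc([C:7]([C:3](F)=[C:5]=[O:1])=[O:2])cc1.[C-:6]#[O+:4]`. The step drawn here, read from left to right, is a loss of carbon monoxide from a furan-2,3-dione to an alpha-oxoketene.

Read the left side with me, atom by atom. You have a five-membered ring made of O2, C7, C3, C5 and C6. C7 carries a benzene ring, which bears a methyl ester group, and C3 carries a fluorine. C7 and C3 share a double bond. C5 holds O1 as a carbonyl oxygen, C6 holds O4 in the same way, and O2 links C6 to C7.

Now turn to the right side. C6 stands apart with O4 as carbon monoxide. The remainder is an open chain: C7 holds O2 as a ketone oxygen, and C3 is doubly bonded to C5, which is doubly bonded to O1. The fluorine stays on C3 and the benzene ring stays on C7 from left to right. You can read the breaking bonds straight off the drawing: O2-C6 breaks and C6-C5 breaks, and both belong to C6. In the drawing, O2-C7 rises to a double bond, C5-C3 rises to a double bond, C6-O4 rises to a triple bond, and C3-C7 drops to a single bond. Keep your eye on C6 throughout.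

We need two conventions for the walk along the path. From here on, energies are given in electronic energy at B3LYP-D3(BJ)/def2-SVP in the gas phase, unless something else is named, and a barrier is counted from the minimum at the reactant end of the path. Also, bond orders are Wiberg bond orders in the IAO basis.

Take C6 and its bonds to O2 and C5. 1% into the stretch of the path in which the bonds change, the electronic energy at B3LYP-D3(BJ)/def2-SVP in the gas phase stands at 7.5 kcal/mol above the minimum at the reactant end of the path; O2-C6 is 1.47 Å long (bond order 0.88), C6-C5 is 1.61 Å long (0.84).

Do O2-C6 and C6-C5 change together, or one after the other? Along the path C6-C5 lags behind O2-C6. Now take each bond on its own. O2-C6 is half changed at 24% of the stretch of the path in which the bonds change, and C6-C5 is half changed at 45% of that stretch.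

Where does the transition state lie? The transition state lies at 61% of that stretch.

And how far have the bond changes come there? Judged by how far the bond changes have come at the transition state, 79% on average (under 40% early, over 60% late), the transition state is late; the per cent of the stretch says where it lies on the way, which is another measure.

How high is the climb? The calculation finds a barrier in electronic energy above the minimum at the reactant end of the path at B3LYP-D3(BJ)/def2-SVP in the gas phase that comes to 35.9 kcal/mol. Right beside it stands a barrier in electronic energy above the minimum at the reactant end of the path at ωB97M-V/def2-TZVP//B3LYP-D3(BJ)/def2-SVP in the gas phase that comes to 33.3 kcal/mol. The path has a single stage.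

Return to C6 and look again at its bonds to O2 and C5. 97% into the stretch of the path in which the bonds change, the electronic energy at B3LYP-D3(BJ)/def2-SVP in the gas phase stands at 33.8 kcal/mol above the minimum at the reactant end of the path; O2-C6 is 2.51 Å long (bond order 0.07), C6-C5 is 2.70 Å long (0.05). At 97% of that stretch the path is not yet at its end: the energy there lies 5.6 kcal/mol above the minimum at the product end of the path. For the whole step you have a reaction energy of 28.2 kcal/mol in electronic energy between the minima at the two ends of the path at B3LYP-D3(BJ)/def2-SVP in the gas phase.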